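`CC(=O)c1cccc(-[c:8]2[n:3][s:9][c:1](=O)[o:4]2)c1>>CC(=O)c1cccc([C:8]#[N+:3][S-:9])c1.O=[C:1]=[O:4]`

`CC(C)Cc1cccc(-[c:8]2[n:3][s:9][c:1](=O)[o:4]2)c1>>CC(C)Cc1cccc([C:8]#[N+:3][S-:9])c1.O=[C:1]=[O:4]`

Read from left to right, both reactions drawn here are of one class: each is a loss of carbon dioxide from a 1,3,4-oxathiazol-2-one to a nitrile sulfide.

Same in the acetyl member and the isobutyl member: a five-membered ring, running C8, N3, S9, C1, O4 and back to C8. C1 carries an exocyclic carbonyl oxygen, and C8 carries a benzene ring. Both reactions break the same two ring bonds, C8-O4 and S9-C1, and the drawing shows no new bond between atoms that started apart. Note for later: the C8-N3 link survives and ends up as a triple bond, while the C1-O4 link survives and ends up as a carbon-oxygen double bond. Breaking those two bonds cuts the ring into two fragments. One holds C8, N3 and S9 and is the aryl nitrile sulfide, drawn with a formal plus charge on N3 and a formal minus charge on S9. The other holds C1, O4 and the carbonyl oxygen and is carbon dioxide, the same molecule from both members. Just one group is changed: the acetyl member has an acetyl group on the benzene ring, and the isobutyl member has an isobutyl group at that same position. That position is meta to the ring carbon bonded to C8. The group therefore sits on no reacting atom and next to none; it is further off, with benzene ring carbons between it and C8.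

The kind of energy and the level stay the same throughout: electronic energy, at B3LYP-D3(BJ)/def2-SVP; no lower barrier is named where the two lie within 1.0 kcal/mol; both media are asked on one set of geometries, optimised in the gas phase; a barrier means, for both members, the height above the reactant at its lowest located minimum.

The barriers in the gas phase are 34.7 kcal/mol for the acetyl member and 33.5 kcal/mol for the isobutyl member, a gap of 1.2 kcal/mol with the isobutyl member as the lower.

For the acetyl member the barrier in a conductor-like polarizable continuum model of acetonitrile is 33.3 kcal/mol, for the isobutyl member it is 32.2 kcal/mol: the isobutyl member has the lower one, by 1.1 kcal/mol.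

Set against the gas phase, the conductor-like model of acetonitrile moves the acetyl member's barrier by -1.4 kcal/mol and the isobutyl member's by -1.3 kcal/mol; the isobutyl member's barrier less the acetyl member's makes a gap of -1.2 kcal/mol before the change and of -1.1 kcal/mol after, a move of 0.1 kcal/mol.

Among 189 counted pairs that 157 reactions of the class form, the median size of a barrier's move is 1.1 kcal/mol, that of a gap's move 0.5 kcal/mol; 1.3 kcal/mol or less holds for eight of ten gaps; counted over the 73 pairs whose gap is called in the gas phase: the same order in the conductor-like model of acetonitrile in 51, the other order in none, too close to call in 22; this pair is among those counted.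

Where a further pair of the class comes in, take the gap in the gas phase as the estimate of the gap in the conductor-like model of acetonitrile, usually to within 1.3 kcal/mol; a barrier by itself moves by 1.1 kcal/mol in the median, at least twice as far as a gap (0.5 kcal/mol); the 1.3 kcal/mol comes from the spread of the gaps' moves and holds nothing of the error of the continuum model.

This pair's own move of the gap, 0.1 kcal/mol, lies within the 1.3 kcal/mol of eight in ten; the pair's order holds: the isobutyl member has the lower barrier in the gas phase and in the conductor-like model of acetonitrile.

How often such an estimate holds was counted on some computed cases of the class; for further cases it may hold less often.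

Outside that comparison, on the same geometries, the more reliable ωB97M-V/def2-TZVP gives gas-phase barriers of 42.3 kcal/mol for the acetyl member and 41.0 kcal/mol for the isobutyl member.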